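In `CC[CH:7]=[O:3].[H]/N=[CH:4]/[NH2:9]>>CC[CH2:7][OH:3].N=[C:4]=[NH:9]` the bonds to be made are C7-H4 and O3-H9, and the bonds to be broken are C4-H4 and N9-H9. In this step a carbon-hydrogen bond forms, a hydrogen-oxygen bond forms, a carbon-hydrogen bond breaks, a hydrogen-nitrogen bond breaks, a carbon-nitrogen single bond becomes a double bond and a carbon-oxygen double bond becomes a single bond; the steps of its class, steps that start from two molecules, taken from a public data set and computed anew, all share this pattern of bonds between the same elements. In the steps of one class the same bonds change and the same ones share an atom; the members have at most 9 non-hydrogen atoms. One partner is propanal, an aldehyde whose carbonyl carbon C7 carries an ethyl group and one hydrogen and is doubly bonded to the oxygen O3. The other partner is formamidine. Its central carbon C4 carries the hydrogen H4, a double bond to an imino nitrogen with its own hydrogen, and a single bond to the amino nitrogen N9, which holds two hydrogens, H9 among them. Both transferred hydrogens pass from the amidine to the aldehyde: H4 leaves carbon C4 for carbon C7, and H9 leaves nitrogen N9 for oxygen O3. At the saddle point the reacting atoms C7, H4, C4, N9, H9 and O3 form a ring of six atoms. C7-O3 drops to a single bond, and N9-C4 rises to a double bond. The alcohol formed, propanol, has C7 bearing two hydrogens, the ethyl group and O3, and O3 is a hydroxyl oxygen bearing the former H9. The other product is carbodiimide: C4, now without hydrogen, stands between two carbon-nitrogen double bonds, and N9 keeps one hydrogen. The geometries come from B3LYP-D3(BJ)/def2-SVP; the barriers, electronic energies in the gas phase, count from the separated molecules. This step's barrier reads 42.9 kcal/mol at M06-2X/def2-TZVP and 45.5 kcal/mol at ωB97M-V/def2-TZVP, a move by +2.6 kcal/mol. Eight of ten of the 47 steps of its class computed alike show a move between +0.7 kcal/mol and +2.2 kcal/mol, with a median of +1.3 kcal/mol: this step lies over the upper end of that span. What carries over to a next step computed alike is the barrier at M06-2X/def2-TZVP plus the class's median, with an allowance of 0.9 kcal/mol, as an estimate of the barrier at ωB97M-V/def2-TZVP: in the class itself that held for eight of ten or more of the steps. Taken as it is, this step's barrier at M06-2X/def2-TZVP misses the one at ωB97M-V/def2-TZVP by 2.6 kcal/mol; with the median added it reads 44.2 kcal/mol and misses by 1.3 kcal/mol: outside the allowance. This step belongs to the 47 steps counted.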